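`[Rh+2:6]<-1<-2<-3<-4(<-[n:4]5c(-c6c(ccc[cH:5]6)O)cc(c(C#N)c5O)-c5cc([N+]([O-])=O)ccc5)([O:2]C(C)=[O:3])<-[cH]5[cH-]4[cH]3[cH]2[cH]51`

The organic partner is a pyridine ring held on rhodium through its nitrogen N4. The carbon on one side of N4 carries a phenyl ring with a hydroxyl group, and C5 is the ring carbon on the opposite flank of that bond, bearing H5. The carbon on the other side of N4 carries another hydroxyl, followed around the ring by a cyano group and a phenyl ring with a nitro group. The step is drawn here: `[Rh+2:6]<-1<-2<-3<-4(<-[n:4]5c(-c6c(ccc[cH:5]6)O)cc(c(C#N)c5O)-c5cc([N+]([O-])=O)ccc5)([O:2]C(C)=[O:3])<-[cH]5[cH-]4[cH]3[cH]2[cH]51>>[Rh+2:6]<-1<-2<-3<-45(<-[O:2]=C([OH:3])C)(<-[cH]6[cH]1[cH]2[cH-]3[cH]46)<-[n:4]1c(-c2c(ccc[c:5]52)O)cc(-c2cc([N+](=O)[O-])ccc2)c(C#N)c1O`. At the start Rh6 bears cyclopentadienyl and acetate. The acetate sits on the metal through O2, with O3 free. The drawing omits it, but at the start C5 is in contact with Rh6. In the drawing Rh6-C5 and H5-O3 form while C5-H5 breaks. In kind, the step is a metalation of an aromatic carbon by rhodium, with the proton passed to a bound carboxylate. The complex carries one positive charge, and the counterion was left out. Behind both geometries and energies stands a neural network potential named OrbMol v2.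

The forecaster worked blind, with the kind of step, the drawing and a short note on the start, and no number. It reasoned that O3 stood ready to take H5, and that much of the cost of bringing the arene to the metal had already been paid, so a fairly easy, concerted, cyclic proton shuttle seemed likely. The bare ring on the metal and a pyridine made a weaker donor by its electron-poor groups left the rhodium hungrier, which it took to help the electrophilic part of the cleavage. Against that, it judged that both hydroxyl groups could hydrogen bond to acetate and stabilise the reference, and that turning the aryl ring towards the plane of the forming metallacycle would add a little to the barrier. It took the end form to be slightly uphill, since the strong rhodium-aryl bond and the new chelate were offset by losing the ion-pair-like strength of the metal-acetate bond and perhaps some hydrogen bonding. It pictured a saddle fairly late for metal-carbon bonding, with the hydrogen roughly shared.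

The energies come next. OrbMol v2 approximates ωB97M-V/def2-TZVPD; a small network trained at this level on like steps corrected the electronic energies. Opening the carboxylate chelate comes before this step and is not in the barrier. Values are gas-phase electronic energy, counted from the starting minimum. The path passes over a saddle point 5.2 kcal/mol above the start. The path began from one initial conformer. The forecast of 13.0 kcal/mol for the barrier proved 7.8 kcal/mol too high. Counted from the start, the final form is 16.9 kcal/mol lower. The profile also gives 22.1 kcal/mol for the reverse step. The guess for the end minus the start, 2.0 kcal/mol, turned out 18.9 kcal/mol too high. Zero-point energy is not part of the electronic energies, while a hydrogen moves in this step.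

The geometry follows, atom by atom. Rh6-C5 moves from 2.55 Å through 2.22 Å in the transition state to 2.01 Å. For Rh6-C5 at the saddle the forecast stood at 2.17 Å, 0.05 Å too short. Before the step C5-H5 is 1.09 Å, at the saddle point 1.27 Å. For C5-H5 in the transition structure the forecast was 1.33 Å, 0.06 Å too long. H5-O3 goes from 1.41 Å in the transition structure to 0.98 Å after the step, and at the transition state the angle C5-H5-O3 comes to 162°. Rh6-O2 comes to 2.06 Å in the transition state, against 2.02 Å before the step and 2.14 Å after the step. Rh6-N4 passes from 2.10 Å before the step to 2.10 Å at the saddle and to 2.09 Å after the step. After the step a metallacycle runs from Rh6 through N4 and the pyridine and aryl carbons to C5, and acetic acid stays on the metal through O2. At the transition state the angle N4-Rh6-C5 is 77°, after the step 79°, and the angle O2-Rh6-C5 is 102° at the transition state.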